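Faced with `c1ccc2c(C(=O)N(C[C@@H]3[C@H]([C@@H](OC(C)=O)[C@@H](O3)n3cnc4c(N)n[c:1](nc34)[Cl:9])OC(C)=O)C2=O)c1.[NH:6]1CCCC1>>C1(N(C(=O)c2ccccc12)C[C@H]1O[C@H]([C@@H]([C@@H]1OC(=O)C)OC(C)=O)n1cnc2c1n[c:1]([NH+:6]1CCCC1)nc2N)=O.[Cl-:9]`, the forecaster reasoned that two neutral molecules would give a cation and a chloride ion. As drawn, the step is an attack of a neutral amine on a chlorine-bearing heteroaryl carbon.

In the substrate C1 bears Cl9 and stands between two ring nitrogens. The pyrrolidine offers N6, a ring nitrogen with one hydrogen in a five-membered ring. Two bonds change: C1-N6 forms and C1-Cl9 breaks. In the cationic product N6 keeps its hydrogen and bears a formal positive charge, and Cl9 is a chloride ion.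

The forecaster thought that the proton would stay on N6 with no base to remove it. It reasoned that in the gas phase this separation of charge would find relief only in the attraction between the forming ions. A weak contact from the hydrogen on N6 to the departing chlorine or a neighbouring ring nitrogen should add to that attraction. The forecaster judged that the two ring nitrogens beside C1 would activate that carbon by accepting negative charge. It expected the amino group and the fused imidazole ring to weaken this activation by donating density. For the transition state the forecaster pictured C1-N6 as largely formed. It expected C1-Cl9 to be clearly stretched, because chloride should have to begin leaving to carry away the charge. The forecaster reasoned that the loss of translational and rotational entropy on joining two molecules should come on top of the electronic barrier.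

The origin of the energies and coordinates is a neural network potential, OrbMol v2. Barriers count from the separated molecules, in gas-phase free energy (low modes after Grimme, at 298 K and 1 atm).

How high is the step? The computation shows a 23.7 kcal/mol barrier. The blind guess of 38.0 kcal/mol for the barrier turned out 14.3 kcal/mol too high. The path began from a single initial conformer.

GFN2-xTB supplied the Wiberg bond orders and the charges. How far have the two bonds changed at the transition state? The substrate has taken up electron density at the transition state, and the pyrrolidine has given up electron density at the saddle point. The new bond carries a C1-N6 bond order of 0.50 at the saddle. Its lengths are C1-N6 measuring 1.45 Å in the path's last minimum and C1-N6 measuring 1.82 Å at the transition state. The guess of 1.70 Å for C1-N6 proved 0.12 Å too short.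

The bond to chlorine carries a C1-Cl9 bond order of 0.84. For its length the optimised structures give C1-Cl9 of length 1.74 Å at the reactant end and C1-Cl9 measuring 1.84 Å in the transition structure. The forecast of 2.22 Å for C1-Cl9 came out 0.38 Å too long. The potential approximates ωB97M-V with def2-TZVPD. The energy of the saddle point was lowered by three tenths of a kcal/mol, a shift fitted to DFT on similar steps.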